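`FC(F)(F)[C:1]([CH:4]=[C:6]=[O:3])=[O:8].Fc1ccc([C:5]#[CH:7])cc1`

In the ketene, the trifluoromethyl group sits on the carbonyl carbon C1, which bears O8. C1 is joined to C4, a carbon with one hydrogen, and C4 is joined to the ketene carbon C6, which bears O3. In the alkyne, a fluorinated phenyl ring sits on C5, and the other alkyne carbon, C7, carries a hydrogen.

The reaction as drawn is `FC(F)(F)[C:1]([CH:4]=[C:6]=[O:3])=[O:8].Fc1ccc([C:5]#[CH:7])cc1>>Fc1ccc(-[c:5]2[o:8][c:1](C(F)(F)F)[cH:4][c:6](=[O:3])[cH:7]2)cc1`.

As drawn, from left to right, this step is a [4+2] cycloaddition of an alpha-oxoketene with an alkyne to a 4H-pyran-4-one.

Two bonds form, O8-C5 and C6-C7, and the atoms O8, C1, C4, C6, C7 and C5 make up the six-membered ring of the product. The drawn product also settles which alkyne carbon goes where: C5, with its fluorinated phenyl ring, is bonded to O8, while C7, with its hydrogen, is bonded to C6. O8 therefore stands in the ring between C1 and C5, and O3 stays on C6, opposite O8.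

How high does the saddle point between these two molecules lie? What energy separates the two sides of the reaction? And how far do these answers differ from one level of theory to another?

The saddle point and the minima on both sides were optimised at B3LYP-D3(BJ)/def2-SVP, and each further level below is a single-point calculation on those structures.

Unless something else is named, an energy here is an electronic energy at B3LYP-D3(BJ)/def2-SVP in the gas phase, and a barrier is counted from the separated molecules.

For the level of the structures themselves, the calculation has a barrier in electronic energy above the separated molecules at B3LYP-D3(BJ)/def2-SVP in the gas phase that comes to 6.2 kcal/mol. Between the two sides stands a reaction energy in electronic energy between the separate, relaxed molecules of the two sides at B3LYP-D3(BJ)/def2-SVP in the gas phase that comes to -63.9 kcal/mol.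

Now the same structures are taken up once more. Here the saddle point comes with a barrier in electronic energy above the separated molecules at B3LYP/def2-SVP//B3LYP-D3(BJ)/def2-SVP in the gas phase that comes to 12.3 kcal/mol. For the two sides there is a reaction energy in electronic energy between the separate, relaxed molecules of the two sides at B3LYP/def2-SVP//B3LYP-D3(BJ)/def2-SVP in the gas phase that comes to -57.2 kcal/mol. At B3LYP-D3(BJ)/def2-SVP, in electronic energy, the D3(BJ) dispersion term lowers the barrier, counted from the separated molecules, by 6.1 kcal/mol.

Another functional comes next, with the same basis set and again on those structures. The saddle point now carries a barrier in electronic energy above the separated molecules at ωB97X-D/def2-SVP//B3LYP-D3(BJ)/def2-SVP in the gas phase that comes to 11.4 kcal/mol. The two sides are separated by a reaction energy in electronic energy between the separate, relaxed molecules of the two sides at ωB97X-D/def2-SVP//B3LYP-D3(BJ)/def2-SVP in the gas phase that comes to -65.4 kcal/mol. In electronic energy in the gas phase, the change from B3LYP-D3(BJ)/def2-SVP to ωB97X-D/def2-SVP//B3LYP-D3(BJ)/def2-SVP raises the barrier, counted from the separated molecules, by 5.2 kcal/mol. Outside that comparison, ωB97M-V/def2-TZVP, which benchmarks usually find more accurate, gives this step a barrier of 14.1 kcal/mol and a reaction energy of -57.6 kcal/mol on the same geometries.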